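What can be read off the drawing, before anything is assumed? In the azide `[N-:7]=[N+:2]=[N:3]c1cccc(F)c1`, N3 carries the fluorophenyl ring, N7 is the bare terminal nitrogen, and N2 stands between them. In the alkene `C[C:9](C)=[CH:4]CC#N`, C9 carries two methyl groups, while C4 carries a hydrogen and a methylene that bears the cyano group.

Which bonds have to form? Each end of the azide can reach each end of the alkene, and there the fork opens. The methyl-bearing carbon at substituted nitrogen path, `Fc1cccc([N:3]=[N+:2]=[N-:7])c1.C[C:9](C)=[CH:4]CC#N>>C[C:9]1(C)[N:3](c2cccc(F)c2)[N:2]=[N:7][C@@H:4]1CC#N`, joins N3 to C9 and N7 to C4. The methyl-bearing carbon at terminal nitrogen path, `Fc1cccc([N:3]=[N+:2]=[N-:7])c1.C[C:9](C)=[CH:4]CC#N>>C[C:9]1(C)[N:7]=[N:2][N:3](c2cccc(F)c2)[C@H:4]1CC#N`, joins N3 to C4 and N7 to C9. Both products hold a ring of five atoms, and in both C4-C9 and N2-N3 drop to single bonds. The two differ only in which alkene carbon meets which nitrogen.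

What should be expected from the structures alone? The forecaster mistook N7 for the nucleophilic end of the azide and N3 for the electrophilic end, when in an azide it is the other way round. From that mistaken premise, the forecaster argued that N7 should bond to the less substituted carbon C4 and that C9 should bond to N3. It reasoned that the two methyl groups would raise the electron density at C9, which is probably mistaken, as they tend to push the π electrons towards C4. It expected that the cyano group would make C4 slightly more electrophilic. The forecaster thought that bringing C9 up to the nitrogen with the aryl ring would carry a cost. The forecaster expected that this cost would only partly erode the electronic preference. The forecaster judged that the methyl-bearing carbon at substituted nitrogen path would have the lower barrier. It reasoned that a clear gap would remain between the two barriers.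

The setting, unless another is named: electronic energy, ωB97M-V/def2-TZVP//B3LYP-D3(BJ)/def2-SVP, the gas phase, with a barrier measured from the separated molecules. The blind forecast that the methyl-bearing carbon at substituted nitrogen path would have the lower barrier holds: the barrier in electronic energy above the separated molecules at ωB97M-V/def2-TZVP//B3LYP-D3(BJ)/def2-SVP in the gas phase on the methyl-bearing carbon at substituted nitrogen path, 18.2 kcal/mol, is lower than that on the methyl-bearing carbon at terminal nitrogen path, 19.9 kcal/mol. On the size of the separation, the blind forecast of 2.0 kcal/mol for the gap by which the methyl-bearing carbon at substituted nitrogen path would lie below the other, both barriers taken in electronic energy above the separated molecules at ωB97M-V/def2-TZVP//B3LYP-D3(BJ)/def2-SVP in the gas phase, came out 0.3 kcal/mol too large, which counts as a hit.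

A sceptic still wants the difference stated on its own. In the calculation, the barrier in electronic energy above the separated molecules at ωB97M-V/def2-TZVP//B3LYP-D3(BJ)/def2-SVP in the gas phase of the methyl-bearing carbon at substituted nitrogen path lies 1.7 kcal/mol below that of the methyl-bearing carbon at terminal nitrogen path. Where does that leave the two paths? The methyl-bearing carbon at substituted nitrogen path is favoured over the methyl-bearing carbon at terminal nitrogen path, of the paths computed.

What has to be known about the saddle points themselves? Each has the reacting atoms in a ring of five atoms, and the two new bonds need checking one path at a time. Take the methyl-bearing carbon at substituted nitrogen path: N7-C4 at the transition state of the methyl-bearing carbon at substituted nitrogen path, 2.09 Å, is shorter than N3-C9, 2.21 Å. Now the methyl-bearing carbon at terminal nitrogen path: N7-C9 at the transition state of the methyl-bearing carbon at terminal nitrogen path, 2.10 Å, is shorter than N3-C4, 2.18 Å.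

Do lengths alone tell how far each path has come? For that question bond orders are needed, and the bond orders are of Wiberg's kind, in the IAO basis, at B3LYP-D3(BJ)/def2-SVP. On that footing, the two paths are about the same in the mean share of their change in bond order that the two forming bonds have made and the synchronicity, all at the transition state. And the position along the path? The transition state is early in both paths.

What of the two products? The reaction energy in electronic energy between the separate, relaxed molecules of the two sides at ωB97M-V/def2-TZVP//B3LYP-D3(BJ)/def2-SVP in the gas phase on the methyl-bearing carbon at terminal nitrogen path, -32.8 kcal/mol, is lower than that on the methyl-bearing carbon at substituted nitrogen path, -30.5 kcal/mol.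

One last check remains: does the order of the barriers depend on the energy method? Taken with the method used for the geometries, the barrier in electronic energy above the separated molecules at B3LYP-D3(BJ)/def2-SVP in the gas phase on the methyl-bearing carbon at substituted nitrogen path, 11.2 kcal/mol, is lower than that on the methyl-bearing carbon at terminal nitrogen path, 13.1 kcal/mol.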